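Straight off the drawing: in `O=[S:4]1(=O)[CH2:6][CH:9]=[CH:8][C@@H:3]1c1ccoc1>>O=[S:4]=O.c1cc(/[CH:3]=[CH:8]\[CH:9]=[CH2:6])co1` a furan ring sits on C3, right next to the sulfonyl sulfur S4, and C6, on the other side of S4, is a bare methylene. The step drawn here, read from left to right, is a cheletropic loss of sulfur dioxide from a 3-sulfolene to a diene.

Now the reactant in detail. It is a five-membered ring of S4, C6, C9, C8 and C3. S4 carries two oxo oxygens and its two ring carbons, and nothing else. C3 carries one hydrogen and the furan ring, joined through a furan carbon that does not touch the furan oxygen. C3 is also the one stereocentre, with its configuration drawn. C6 carries two hydrogens. C9 and C8 carry one hydrogen each and share the ring's double bond, with C8 next to C3 and C9 next to C6. So the two carbons on sulfur differ: one has the furan ring, the other has hydrogens alone.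

Then the bonds. Two bonds break, C6-S4 and C3-S4. C6-C9 rises to a double bond, C8-C3 rises to a double bond, and C9-C8 drops to a single bond. No bond forms between atoms that were unbonded in the reactant. The two sulfur-oxygen bonds stay as drawn, and so do the furan ring, its bond to C3 and every bond to hydrogen.

New on the right: the ring is open, and S4 bears its two oxygens alone, as free sulfur dioxide. C6 is a terminal methylene. C3 bears the furan ring and one hydrogen and is no stereocentre now. Across C8-C3 the drawing puts the furan ring and C9 cis.

On geometries from B3LYP-D3(BJ)/def2-SVP throughout: electronic energies in the gas phase, with barriers from the reactant at its lowest located minimum. Between M06-2X/def2-TZVP and ωB97M-V/def2-TZVP this step's barrier moves by +2.7 kcal/mol: from 31.4 kcal/mol to 34.1 kcal/mol. Among the 477 steps of its class computed alike the median move is +2.1 kcal/mol; between +1.7 kcal/mol and +2.7 kcal/mol lie eight of ten: this step lies at the upper edge of that span. What to allow for on a next step of this class computed alike: 0.6 kcal/mol around the barrier at M06-2X/def2-TZVP with the class's median added, as in eight of ten or more of these steps. For this step too the sum came within the allowance: 33.5 kcal/mol, 0.6 kcal/mol from its barrier at ωB97M-V/def2-TZVP.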